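Look at the reaction as drawn and read off which groups sit on its reacting atoms: `C/[N+:8]([CH2-:7])=[CH:1]/C#N.C/[CH:3]=[CH:4]/C#N>>C[N:8]1[CH2:7][C@H:3](C)[C@@H:4](C#N)[C@H:1]1C#N`. Start with the partner on the left. What hangs on N8? Three carbons: a methyl group, C7 and C1, and N8 carries a formal positive charge. C7 is a methylene end with a formal negative charge, joined to N8 by a single bond as drawn. C1 is joined to N8 by a double bond, and it bears one hydrogen and a cyano group. So you are looking at an azomethine ylide, with a cyano group on one end of the chain C7, N8, C1 and none on the other.

Now the partner on the right. Its double bond joins C3 and C4. C3 bears a methyl group, C4 bears a cyano group, and each of the two has one hydrogen.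

What must happen to turn these two into the product? Walk round the product's ring: N8, C7, C3, C4, C1 and back to N8. That makes five ring atoms, a pyrrolidine. Two bonds form in the same step: C1-C4 closes one side of the ring and C7-C3 closes the other. C4-C3 and C1-N8 each drop to a single bond. Which atoms end up as neighbours? The two carbons with cyano groups, C1 and C4, stand side by side, and the methyl-bearing C3 stands next to the methylene carbon C7. The formal charges of the ylide are gone from the drawn product, and N8 keeps its methyl group.

The transition state of this step is the exo one. How high is its barrier?

No structure was relaxed in a solvent: each number there rests on single points at the gas-phase geometries and is set against the gas phase; energies are electronic, at B3LYP-D3(BJ)/def2-SVP, the barrier counted from the complex of the two partners; 0.5 kcal/mol or less counts as about the same. For this step the calculation gives a barrier of 12.5 kcal/mol in the gas phase. In acetonitrile the conductor-like model lowers the barrier by 7.3 kcal/mol and SMD lowers it by 7.3 kcal/mol. In toluene the conductor-like model lowers the barrier by 3.5 kcal/mol and SMD lowers it by 2.7 kcal/mol. Acetonitrile leaves the barrier 3.8 kcal/mol below where toluene leaves it, both in the conductor-like model. Charges are IAO charges. The labelled atoms are N8, C7, C3, C4 and C1, the ring atoms of the product as drawn: at them C1-C4 and C7-C3 form, and C4-C3 and C1-N8 each drop to a single bond. The labelled atoms bear 0.12 e less charge, whatever its sign, at the transition state than at the reactant end of the path. Of every 100 steps computed alike whose labelled atoms bear over 0.10 e less charge, signs aside, at the transition state, acetonitrile in the conductor-like model lowers the barrier in 31, leaves it about the same in 36 and raises it in 33: this step is one of the 31 with the lower barrier; in SMD acetonitrile lowers this step's barrier.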